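Notes to self on the acyl ketene plus aldehyde ring closure. The forecaster could see the drawn structures, the list of bonds that change, and the method to be used. It could see no energy, no length and no bond order from the calculation.

What the drawings say. Partner A is `[O:5]=[C:1]=[CH:7][C:2](=[O:3])c1c(F)c(F)c(F)c(F)c1F`, which bears C1, C2, O3, O5 and C7, and partner B is `[O:8]=[CH:6]C(F)(F)F`, which bears C6 and O8. The whole reaction is `Fc1c(F)c(F)c([C:2]([CH:7]=[C:1]=[O:5])=[O:3])c(F)c1F.FC(F)(F)[CH:6]=[O:8]>>Fc1c(F)c(F)c([C:2]2=[CH:7][C:1](=[O:5])[O:8][C@H:6](C(F)(F)F)[O:3]2)c(F)c1F`. In partner A the atoms O3, C2, C7 and C1 make a chain of four, with O5 at the ketene end and the pentafluorophenyl group on C2. Partner B has the trifluoromethyl group on C6. O3-C6 forms and C1-O8 forms, so a ring closes, and the product `O=C1C=C(c2c(F)c(F)c(F)c(F)c2F)O[C@@H](C(F)(F)F)O1` holds a six-membered ring with two oxygen atoms in it.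

Now the forecast. The forecaster reasoned that the ketene carbon C1 is a strong electrophile and that O3 gives from a lone pair. It reasoned that the orbitals change roles at the heteroatoms, and it expected a low barrier for a step of that sort. The forecaster thought that the pentafluorophenyl group would weaken O3 as a nucleophile and would sharpen C1 as an electrophile. In the forecaster's view the trifluoromethyl group should make C6 a very strong electrophile and O8 a weak giver of electrons. It reasoned that neither new bond could run off alone, since O8 would need the O3 contact to steady the cationic character growing at C6. From this the forecaster concluded that C1-O8 should be the more advanced contact at the saddle point, and that O3-C6 should still be the longer one. The forecaster argued that both partners are activated and that two strong carbon-oxygen bonds would be made, so it expected a small climb out of the complex and a saddle point lying early on the path.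

Geometry comes next. The optimised saddle point has O3-C6 measuring 2.09 Å at the transition state. On that contact: the forecast of 2.20 Å for O3-C6 came out 0.11 Å too long, which counts as a hit. The other new contact appears as C1-O8 measuring 2.16 Å. The forecast of 1.90 Å for C1-O8 came out 0.26 Å too short. The guess that O3-C6 would be the longer contact did not hold: it is slightly shorter than C1-O8. For reference, the finished ring has O3-C6 measuring 1.41 Å at the product end of the path and C1-O8 measuring 1.39 Å.

How far along are the bonds? A convention to remember: bond orders are Wiberg bond orders in the IAO basis and charges are IAO charges, at B3LYP-D3(BJ)/def2-SVP. By that count, O3-C6 has covered 20% of the way to its product bond order at the transition state, and C1-O8 has covered 17% of the way to its product bond order. The chain of partner A at the same point shows a bond order of 1.61 for O3-C2, a bond order of 1.21 for C2-C7 and a bond order of 1.46 for C7-C1. The carbonyl of partner B keeps a bond order of 1.73 for C6-O8. As for where the saddle point lies on the path, the blind forecast that the transition state would be early holds: the saddle point is early.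

Energies. The convention for these notes: unless something else is named, an energy here is an electronic energy with zero-point energy at ωB97M-V/def2-TZVP on geometries from B3LYP-D3(BJ)/def2-SVP in the gas phase, and a barrier is counted from the complex of the two partners. Splitting the saddle point into its two fragments, the 9.9 kcal/mol of electronic energy to distort partner A, the 2.9 kcal/mol of electronic energy to distort partner B and the electronic interaction energy of -15.6 kcal/mol between them add up to the barrier of -2.8 kcal/mol in electronic energy above the separated molecules at B3LYP-D3(BJ)/def2-SVP in the gas phase. Across the whole step the calculation finds a reaction energy of -22.4 kcal/mol in electronic energy with zero-point energy between the minima at the two ends of the path at ωB97M-V/def2-TZVP//B3LYP-D3(BJ)/def2-SVP in the gas phase. The climb itself comes out as a barrier of 10.5 kcal/mol in electronic energy with zero-point energy above the complex of the two partners at ωB97M-V/def2-TZVP//B3LYP-D3(BJ)/def2-SVP in the gas phase. With that number in hand, the blind forecast of 10.0 kcal/mol for the barrier in electronic energy with zero-point energy above the complex of the two partners at ωB97M-V/def2-TZVP//B3LYP-D3(BJ)/def2-SVP in the gas phase came out 0.5 kcal/mol too low, which counts as a hit.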